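Let us stand at the reactant end of the path, before any bond has started to change, and read what is drawn: `FC(F)(F)O[C@@H:8]1[CH:9]=[CH:6][CH:7]=[CH:1]1>>FC(F)(F)O[C:8]1=[CH:9][CH:6]=[CH:7][CH2:1]1`. As drawn, from left to right, this step is a [1,5]-sigmatropic hydrogen shift.

What do you have in front of you on the left? It is a cyclopentadiene: a five-membered ring of carbon atoms with two carbon-carbon double bonds and one saturated ring carbon. Which atom is the saturated one? It is C8. Walk round the ring from there and you meet C9, C6, C7 and C1, and C1 is joined again to C8. C9-C6 and C7-C1 are the two double bonds of the reactant, and C6-C7 is the single bond that links them.

What sits on the reacting atoms? C8 carries H8 and, through an oxygen atom, a trifluoromethyl group: a trifluoromethoxy group on the ring. C1 carries one hydrogen of its own. The ring atoms next to them, C9 beside C8 and C7 beside C1, each carry one hydrogen, as does C6. The ring bears no other substituent.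

Now, what has to change to reach the right-hand side? One bond breaks and one forms. H8-C8 breaks, and H8-C1 forms. H8 thus goes from one ring carbon to its direct neighbour. The ring answers with a new arrangement of its double bonds. C8-C9 rises to a double bond. C6-C7 rises to a double bond. C9-C6 drops to a single bond. C7-C1 drops to a single bond.

And what do you find in the product? It is again a cyclopentadiene, with a five-membered ring of carbon atoms and two carbon-carbon double bonds. C1 is now the saturated ring carbon, a methylene group that holds the former H8 and its own hydrogen. C8 now holds the trifluoromethoxy group as its only substituent and is a carbon of a double bond. The oxygen stays on C8 on both sides of the arrow.

Energies are electronic, at B3LYP-D3(BJ)/def2-SVP in the gas phase, counted from the minimum at the reactant end of the path; how far a bond has come means the share made of its change in Wiberg bond order between the path's two ends. This step's barrier is 25.5 kcal/mol and its reaction energy -5.8 kcal/mol. At the saddle point H8-C1 measures 1.34 Å (bond order 0.41) and H8-C8 measures 1.31 Å (bond order 0.45). At the saddle point the two forming and breaking bonds have come 47% of their way on the mean; its class, 508 steps computed alike, has a median of 49%, with eight of ten from 47% to 51%: this step lies at the lower edge of that span, within a point of its end. Cut in two at their median reaction energy, -3.4 kcal/mol, these steps stand so: the half with the lower reaction energies has its saddle points at a median of 49%, the other half at 50%: within a point of each other: in this class the two halves do not part; this step is of the half with the lower reaction energies. Over 87 classes computed alike the classes' saddle points lie at a median of 27% in the most downhill third of the classes, by their median reaction energies (-107.9 kcal/mol to -31.5 kcal/mol), of 39% in the middle third and of 51% in the third at the uphill end (-9.5 kcal/mol to +39.7 kcal/mol); this step's class, at -3.4 kcal/mol, stands in the last third; for related steps textbooks know this direction, the more downhill the earlier the saddle point, as the Hammond postulate. Eight of ten or more of the steps of this step's class keep within 2 points of its median; allow for as much on a next step of the class.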